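Question: for the step `O[C:2]1([OH:8])C[CH2:9]1.[N:4]#[N:3]>>O[C:2](C[CH2:9]/[N:4]=[N:3]\[H])=[O:8]`, how high is the barrier, how long are the changing bonds at the transition state, and what does that transition state look like?

The forecaster thought of an ene-type group transfer on seeing the structures, with the three-membered ring as the ene part and dinitrogen as the enophile. Partner A is `O[C:2]1([OH:8])C[CH2:9]1`, which bears C2, H8, O8 and C9, and partner B is `[N:4]#[N:3]`, which bears N3 and N4. C2 carries two hydroxyl groups and sits in a ring of three carbon atoms with C9 and one further methylene. As drawn, C9-N4 forms and N3-H8 forms, while C9-C2 breaks and O8-H8 breaks. C2-O8 rises to a double bond. The second hydroxyl group stays on C2, which ends as a carboxylic acid carbon. The open chain ends in N4 and N3, doubly bonded to each other, with the former H8 on N3. The reacting atoms O8, H8, N3, N4, C9 and C2 make up a ring of six atoms at the transition state.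

The forecaster reasoned that opening the ring would pay on one side of the ledger. It reasoned that turning C2 into a carbonyl carbon would bring a strong bond as well. The forecaster argued that the remaining hydroxyl group would stabilise the developing carbonyl. On the other side the forecaster judged the nitrogen-nitrogen triple bond to be extremely inert. The forecaster pictured that bond as short, nonpolar and a poor acceptor. The partial bonds to C9 and H8 would form with scant electronic assistance. The barrier should then be dominated by the cost of distorting and partly breaking the triple bond while the ring was only partly opened.

For the geometry, the forecaster expected the hydrogen transfer to be somewhat ahead of the heavy-atom bond formation. The forecaster reasoned that a polar hydroxyl hydrogen moving toward a lone-pair-bearing nitrogen would run in front. C9-N4 would still be long at the saddle point. The whole geometry should sit between reactant and product and should favour neither end. The forecaster concluded that the transition state would be central.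

Turning to the calculation, energies are given in electronic energy at M06-2X/def2-TZVP//B3LYP-D3(BJ)/def2-SVP in the gas phase, unless something else is named, and a barrier is counted from the separated molecules. The path has a single stage. The frontier orbitals of the two partners set the scene. Partner A offers the HOMO of partner A at -7.1 eV at B3LYP-D3(BJ)/def2-SVP and the LUMO of partner A at 1.0 eV at B3LYP-D3(BJ)/def2-SVP. Partner B offers the HOMO of partner B at -11.7 eV at B3LYP-D3(BJ)/def2-SVP and the LUMO of partner B at -0.7 eV at B3LYP-D3(BJ)/def2-SVP. The gap from the HOMO of partner B to the LUMO of partner A at B3LYP-D3(BJ)/def2-SVP, 12.7 eV, is larger than the gap from the HOMO of partner A to the LUMO of partner B at B3LYP-D3(BJ)/def2-SVP, 6.5 eV.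

Next comes the height of the climb. The barrier in electronic energy above the separated molecules in the gas phase, always with the saddle point and the minima on both sides as optimised at B3LYP-D3(BJ)/def2-SVP, comes to 48.5 kcal/mol at B3LYP-D3(BJ)/def2-SVP, 65.6 kcal/mol at ωB97M-V/def2-TZVP and 66.7 kcal/mol at M06-2X/def2-TZVP. The blind forecast of 48.0 kcal/mol for the barrier in electronic energy above the separated molecules at M06-2X/def2-TZVP//B3LYP-D3(BJ)/def2-SVP in the gas phase came out 18.7 kcal/mol too low.

Now the lengths of the bonds around the moving hydrogen. On the nitrogen side the calculation sets N3-H8 measuring 1.05 Å at the product end of the path against N3-H8 measuring 1.22 Å at the transition state. The forecast of 1.30 Å for N3-H8 came out 0.08 Å too long, which counts as a hit. On the oxygen side the same hydrogen shows O8-H8 measuring 0.97 Å at the reactant end of the path and O8-H8 measuring 1.26 Å at the transition state.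

The heavy atoms come next. The new carbon-nitrogen link appears with C9-N4 measuring 1.47 Å at the product end of the path and C9-N4 measuring 2.19 Å at the transition state. The forecast of 2.02 Å for C9-N4 came out 0.17 Å too short. The opening ring bond pairs C9-C2 measuring 1.51 Å at the reactant end of the path with C9-C2 measuring 2.16 Å at the transition state.

Bond orders and charges fill in the rest, and bond orders are Wiberg bond orders in the IAO basis and charges are IAO charges, at B3LYP-D3(BJ)/def2-SVP. The transition state has N3-H8 with a bond order of 0.51 at the transition state and C9-N4 with a bond order of 0.45. The same structure has O8-H8 with a bond order of 0.36 and C9-C2 with a bond order of 0.28. Across the carbon-oxygen and nitrogen-nitrogen links it has C2-O8 with a bond order of 1.41 and N4-N3 with a bond order of 2.43.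

Charge moves between the partners as well: partner A has given up 0.18 e of charge at the transition state, and partner B has taken up 0.18 e of charge at the transition state. At the nitrogen that takes the hydrogen, the calculation has -0.01 e on N3 at the reactant end of the path and -0.14 e on N3 at the transition state.

How far has each bond come? For the hydrogen in transit, N3-H8 has made 57% of its change in bond order, and O8-H8 has made 58% of its change in bond order. O8-H8 and N3-H8 are about equally far along at the transition state. For the two bonds at C9, C9-N4 has made 45% of its change in bond order at the transition state, and C9-C2 has made 71% of its change in bond order. At the transition state, C9-C2 is further along than C9-N4. Over the whole set of bonds, on average the four forming and breaking bonds stand at 58% of their change in bond order at the transition state, and the step has a synchronicity of 0.92 at the transition state.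

As for the look of the transition state, the blind forecast that the transition state would be central holds: this is a central transition state.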